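Start with the groups at the reacting atoms, straight from the drawing: `C/[C:2](C[CH:8]=[C:3]=O)=[CH:9]\N>>C[C@@:2]12C[C@@H:8]1[C:3](=O)[C@H:9]2N`. Two carbon-carbon bonds form and two carbon-carbon double bonds become single bonds: this pattern the step shares with the other members of its class, steps that start from one molecule, all from a public data set, all recomputed alike. In the steps of one class the same bonds change and the same ones share an atom; the members have at most 9 non-hydrogen atoms.

The reactant is one open chain with a ketene at one end and an enamine at the other, joined through a single methylene carbon. C2 is the alkene carbon that bears a methyl group and that methylene. C9, its partner across the double bond, bears the amino group and one hydrogen. C8 is the ketene carbon on the methylene side and bears one hydrogen. C3 is the ketene carbon that bears the oxygen, and it has no hydrogen. The two new bonds are C2-C8 and C9-C3. C2-C9 drops to a single bond, and C8-C3 drops to a single bond. The product is a bicyclic ketone with two new rings sharing C2-C8: a three-membered ring of C2, C8 and the methylene carbon, and a four-membered ring of C2, C8, C3 and C9. C2 now bears no hydrogen and has four carbon neighbours, and C3 is a ring carbonyl carbon flanked by C8 and C9.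

Counted from the minimum at the reactant end of the path: electronic energies, gas phase, geometries from B3LYP-D3(BJ)/def2-SVP throughout. At M06-2X/def2-TZVP this step's barrier is 29.0 kcal/mol, at ωB97M-V/def2-TZVP 27.3 kcal/mol: a move by -1.7 kcal/mol. Of its class 53 steps are computed alike: for them that move has a median of -0.8 kcal/mol, and eight of ten lie between -2.1 kcal/mol and +1.3 kcal/mol: this step lies inside that span. The class moves by -0.8 kcal/mol in the median, by less than its allowance; on a single step the median may help or not; what carries over to a next step computed alike is the barrier at M06-2X/def2-TZVP plus the class's median, with an allowance of 2.1 kcal/mol, as an estimate of the barrier at ωB97M-V/def2-TZVP: of the steps counted, eight of ten or more bear that out. This step's own barriers, 29.0 kcal/mol at M06-2X/def2-TZVP and 27.3 kcal/mol at ωB97M-V/def2-TZVP, differ by 1.7 kcal/mol; adding the median gives 28.2 kcal/mol and leaves 0.9 kcal/mol: within the allowance. The 53 steps counted include this step.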